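`C[CH:3]=[CH2:2].C=[C:8]=[N:4][NH:6]N`

Two bonds have to be made, C2-H6 and C3-C8, and one has to be given up: N6-H6 breaks. The partners are propene, `C[CH:3]=[CH2:2]`, and the cumulated species `C=[C:8]=[N:4][NH:6]N`; the product is `C=[C:8](/[N:4]=[N:6]/N)[CH:3](C)[CH3:2]`. In the drawn structures C3-C2 drops to a single bond, C8-N4 drops to a single bond, and N4-N6 rises to a double bond. The hydrogen H6 leaves N6 and arrives at C2, the terminal methylene carbon of propene, while the methyl-bearing carbon C3 joins the central carbon C8 of the cumulated unit. Following the atoms round, C2, C3, C8, N4, N6 and H6, the reacting atoms form a ring of six at the saddle point. The saddle point and the minima on both sides were optimised at B3LYP-D3(BJ)/def2-SVP in the gas phase; every other level enters as a single point on those geometries. Two questions are open. How high is the barrier at the level of the geometries? By how much does it move when the energy is taken at each of the other two levels? A convention is needed for the energies: what follows is electronic energy at B3LYP-D3(BJ)/def2-SVP in the gas phase wherever nothing else is named, with each barrier counted from the separated molecules. The shifts come before the barriers. In the calculation, going from B3LYP-D3(BJ)/def2-SVP to B3LYP/def2-SVP//B3LYP-D3(BJ)/def2-SVP, in electronic energy in the gas phase, raises the barrier, counted from the separated molecules, by 7.2 kcal/mol. For the remaining level, going from B3LYP-D3(BJ)/def2-SVP to M06-2X/def2-TZVP//B3LYP-D3(BJ)/def2-SVP, in electronic energy in the gas phase, raises the barrier, counted from the separated molecules, by 8.4 kcal/mol. As for the barriers themselves, in the same order of levels, the barrier in electronic energy above the separated molecules in the gas phase, always with the saddle point and the minima on both sides as optimised at B3LYP-D3(BJ)/def2-SVP, comes to 13.3 kcal/mol at B3LYP-D3(BJ)/def2-SVP, 20.5 kcal/mol at B3LYP/def2-SVP and 21.7 kcal/mol at M06-2X/def2-TZVP.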